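What can be read off the drawings before any number is asked for? The diene `C[C:5](=[CH2:8])/[CH:4]=[CH:1]/Cl` carries a chlorine on its terminus C1, a methyl group on C5, and ends at the other side in the plain methylene C8. The dienophile `N#C/[CH:2]=[CH:3]/Cl` bears the cyano group on C2 and a chlorine on C3.

Which bonds does each path make? Paths 2 and 1 share one pairing: C8-C2 forms and C1-C3 forms, as in `C[C:5](=[CH2:8])/[CH:4]=[CH:1]/Cl.N#C/[CH:2]=[CH:3]/Cl>>C[C:5]1=[CH:4][C@H:1](Cl)[C@H:3](Cl)[C@@H:2](C#N)[CH2:8]1`. Paths 4 and 3 share the opposite pairing: C8-C3 forms and C1-C2 forms, as in `C[C:5](=[CH2:8])/[CH:4]=[CH:1]/Cl.N#C/[CH:2]=[CH:3]/Cl>>C[C:5]1=[CH:4][C@H:1](Cl)[C@@H:2](C#N)[C@H:3](Cl)[CH2:8]1`. In every path C5-C4 rises to a double bond while C5-C8, C1-C4 and C2-C3 drop to single bonds, and the reacting atoms make a ring of six atoms at the transition state. Paths 2 and 4 are exo, paths 1 and 3 endo.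

What would one guess from the drawings alone? The forecaster reasoned that the chlorine on C1 and the methyl group on C5 push electron density toward C8. It reasoned that the cyano group draws density away from C3. The pairing of C8 with C3 should then be the matched one, and the forecaster expected that paths 3 and 4 would have the lower barriers. Within each pairing the forecaster expected that the endo path would lie below the exo path, with a gap that should be smaller than the one between the pairings.

An energy needs its convention before it can be weighed: barriers are counted from the separated molecules; unless something else is named they are given in electronic energy, in the gas phase, at ωB97M-V/def2-TZVP//B3LYP-D3(BJ)/def2-SVP. On the order of the four barriers, the blind forecast that the barriers would rise in the order path 3, path 4, path 1 and path 2 stays open: the calculation does not settle it: in rising order of the barrier in electronic energy above the separated molecules at ωB97M-V/def2-TZVP//B3LYP-D3(BJ)/def2-SVP in the gas phase: path 4, 19.9 kcal/mol, and path 1, 20.2 kcal/mol, and path 3, 20.3 kcal/mol, and path 2, 20.6 kcal/mol, about the same.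

How wide is the whole spread? The series shows a range of 0.7 kcal/mol between the lowest and the highest value of the barrier in electronic energy above the separated molecules at ωB97M-V/def2-TZVP//B3LYP-D3(BJ)/def2-SVP in the gas phase in the series. What of the two paths at the front of that row? In the calculation, the barrier in electronic energy above the separated molecules at ωB97M-V/def2-TZVP//B3LYP-D3(BJ)/def2-SVP in the gas phase of path 1 and that of path 4 lie 0.3 kcal/mol apart, which counts as about the same, and path 4 and path 1 lie too close to name a winner.

What, then, sets the transition states apart? Bond orders have to be defined for that: the charges are IAO charges and the bond orders are of Wiberg's kind, in the IAO basis, at B3LYP-D3(BJ)/def2-SVP. Across the series, the transition state is early in all four paths. For path 2, C8-C2 has made 34% of its change in bond order at the transition state of path 2, while C1-C3 has made 38% of its change in bond order; at the transition state of path 2, C1-C3 and C8-C2 are about equally far along. Path 1 uses the same pairing: C8-C2 has made 36% of its change in bond order at the transition state of path 1 and C1-C3 has made 36% of its change in bond order. With the other pairing, on path 4, C8-C3 has made 46% of its change in bond order at the transition state of path 4 and C1-C2 has made 27% of its change in bond order; at the transition state of path 4, C1-C2 is less advanced than C8-C3. For path 3 the optimised structure has its own two values: C8-C3 has made 43% of its change in bond order at the transition state of path 3, and C1-C2 has made 28% of its change in bond order.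

Do the products tell the paths apart? The four reaction energies come out as follows, in rising order of the reaction energy in electronic energy between the separate, relaxed molecules of the two sides at ωB97M-V/def2-TZVP//B3LYP-D3(BJ)/def2-SVP in the gas phase: path 3, -48.1 kcal/mol, and path 4, -47.8 kcal/mol, and path 1, -47.7 kcal/mol, and path 2, -47.7 kcal/mol, about the same.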